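The five-membered ring of `CO[c:6]1[cH:4][cH:3][cH:8]o1` carries a methoxy group on C6, next to the ring oxygen, while C8, on the other side of that oxygen, bears only hydrogen. In `[CH2:5]=[C:2](F)C=O` the carbon C2 holds both a fluorine and the aldehyde group, and C5 is a plain methylene end. Two bonds form, C6-C5 and C8-C2, and the reacting atoms make a ring of six at the endo transition state, where the aldehyde's carbonyl group is s-cis to the reacting C5-C2 double bond. In the drawn structures C4-C3 rises to a double bond, and C5-C2 drops to a single bond. The product `CO[C@]12C=C[C@H](O1)[C@@](F)(C=O)C2` is an oxygen-bridged bicycle.

The forecaster reasoned that the methoxy group pushes electron density toward C8 and that the aldehyde and fluorine draw it away from C5. A pairing of C8 with C5 would then be the natural one, so the forecaster judged the pairing at hand to be the weaker orbital match. It reasoned further that making a fully substituted carbon at C2 should add to the cost, and it expected a barrier somewhat above that of the other orientation. For the reaction energy the forecaster thought that the loss of the ring's cyclic stabilisation would take away from the gain of turning two pi bonds into two sigma bonds. Fluorine on a saturated carbon and a methoxy-bearing carbon joined to the bridging oxygen were expected to help, so a moderate release of energy was expected.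

A convention comes before any energy: barriers are counted from the separated molecules; unless something else is named they are given in electronic energy, in the gas phase, at ωB97M-V/def2-TZVP//B3LYP-D3(BJ)/def2-SVP. For the saddle point the calculation finds a barrier of 17.8 kcal/mol in electronic energy above the separated molecules at ωB97M-V/def2-TZVP//B3LYP-D3(BJ)/def2-SVP in the gas phase. The blind forecast of 19.0 kcal/mol for the barrier in electronic energy above the separated molecules at ωB97M-V/def2-TZVP//B3LYP-D3(BJ)/def2-SVP in the gas phase was 1.2 kcal/mol too high, which counts as a hit. Across the whole step the computed result is a reaction energy in electronic energy between the separate, relaxed molecules of the two sides at ωB97M-V/def2-TZVP//B3LYP-D3(BJ)/def2-SVP in the gas phase that comes to -17.3 kcal/mol. On this second quantity, the blind forecast of -13.0 kcal/mol for the reaction energy in electronic energy between the separate, relaxed molecules of the two sides at ωB97M-V/def2-TZVP//B3LYP-D3(BJ)/def2-SVP in the gas phase was 4.3 kcal/mol too high.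

The starting point of the count is the next variable. The same saddle point has a barrier of 21.5 kcal/mol in electronic energy above the complex of the two partners at ωB97M-V/def2-TZVP//B3LYP-D3(BJ)/def2-SVP in the gas phase. At the geometry's own level, counted from the complex of the two partners the barrier in electronic energy at B3LYP-D3(BJ)/def2-SVP in the gas phase is 6.9 kcal/mol higher than counted from the separated molecules. One caution: in a basis of this size each partner borrows the other's basis functions once the two are close, which lowers the complex and the transition state by a few kcal/mol against the separated molecules (basis-set superposition).

The level of theory remains, with the geometries kept fixed: the barrier in electronic energy above the separated molecules in the gas phase, always with the saddle point and the minima on both sides as optimised at B3LYP-D3(BJ)/def2-SVP, comes to 13.7 kcal/mol at B3LYP-D3(BJ)/def2-SVP, 12.5 kcal/mol at B3LYP-D3(BJ)/6-31G(d), 13.2 kcal/mol at PBE0-D3(BJ)/def2-TZVP, 20.2 kcal/mol at ωB97X-D/def2-TZVP and 17.8 kcal/mol at ωB97M-V/def2-TZVP. Against the geometry's own level, going from B3LYP-D3(BJ)/def2-SVP to B3LYP-D3(BJ)/6-31G(d)//B3LYP-D3(BJ)/def2-SVP, in electronic energy in the gas phase, lowers the barrier, counted from the separated molecules, by 1.2 kcal/mol. With another functional and basis, going from B3LYP-D3(BJ)/def2-SVP to PBE0-D3(BJ)/def2-TZVP//B3LYP-D3(BJ)/def2-SVP, in electronic energy in the gas phase, moves the barrier, counted from the separated molecules, by 0.5 kcal/mol, which counts as about the same. Finally, going from B3LYP-D3(BJ)/def2-SVP to ωB97X-D/def2-TZVP//B3LYP-D3(BJ)/def2-SVP, in electronic energy in the gas phase, raises the barrier, counted from the separated molecules, by 6.5 kcal/mol.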